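Look at the structures with me, the way the forecaster did. The forecaster thought at once of a group transfer, in which a hydrogen would move while a carbon would bond in the same act. What do the drawings themselves say? The reactant is `CC(C)OC(N)C=O`, with labels `C[CH:4](C)OC(N)[CH:1]=[O:3]`. C4 is the methine carbon of the isopropyl group; it carries two methyl groups, the ether oxygen and H4. C1 is the aldehyde carbon and O3 its oxygen. The product is `C[C:4]1(C)OC(N)[CH:1]1[OH:3]`. In it you find a ring of four atoms as drawn: C4, the ether oxygen, the carbon that bears the amino group, and C1.

Which bonds have to change? C4-C1 forms. O3-H4 forms. C4-H4 breaks. C1-O3 drops to a single bond.

Now to the reasoning that led to the guesses. The forecaster reasoned that the ether oxygen and the two methyl groups on C4 should help a hydride-like transfer of the hydrogen. It reasoned, mistakenly, that the aldehyde carbon should be a poor receiver, since its neighbour bears an amino group; in fact an amino group on that saturated carbon withdraws inductively and is not conjugated with the carbonyl. The forecaster argued that a small ring should cost energy along the way, and that a double bond and a firm bond to hydrogen would be traded for weaker gains. From this it expected a demanding step for a hydrogen transfer of pericyclic type. The forecaster concluded that the transition state should be late, with the new carbon-carbon bond and the hydrogen transfer both advanced. For the geometry it expected the closing ring to pull the two carbons nearer than an open reaction of this type would have them. It pictured the hydrogen as stretched away from its carbon, about midway and leaning toward oxygen.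

That is the forecast. Now you turn to the calculation, geometry first. How many atoms take part in the ring at the saddle point? The reacting atoms form a ring of four: C4, H4, O3 and C1. And along the way, the path has a single stage.

How close have the two carbons come? The optimised saddle point has C4-C1 measuring 1.94 Å at the transition state, and the ring bond ends as C4-C1 measuring 1.56 Å at the product end of the path. On that distance, the blind forecast of 2.10 Å for C4-C1 at the transition state is 0.16 Å longer than the calculated value.

Where is the hydrogen? It starts from C4-H4 measuring 1.11 Å at the reactant end of the path. At the top of the path you find C4-H4 measuring 1.55 Å at the transition state and O3-H4 measuring 1.33 Å. The forecast of 1.40 Å for C4-H4 is 0.15 Å shorter than the calculated value and counts as a hit.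

Lengths are one way to look at a bond; bond orders are another. A word on terms: by bond order is meant the Wiberg bond order in the IAO basis, by charge the IAO charge, at B3LYP-D3(BJ)/def2-SVP. How far has each bond come? C4-H4 stands at 81% of its change in bond order at the transition state, while C4-C1 stands at 47% of its change in bond order. For the bond to oxygen, O3-H4 stands at 28% of its change in bond order. Over the set, the three forming and breaking bonds have made 52% of their change in bond order on average. As to the place of the saddle point on the path: the blind forecast that the transition state would be late does not hold: this is a central transition state.

What does the hydrogen look like while it is in flight? Take its charge at both places. The calculation has H4 with a charge of 0.12 e at the reactant end of the path and H4 with a charge of 0.38 e at the transition state. The guess of a hydride-like transfer does not hold: the hydrogen grows more positive. Its partner oxygen goes from O3 with a charge of -0.37 e at the reactant end of the path to O3 with a charge of -0.61 e at the transition state.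

The energies remain. You need the convention before any number: what follows is electronic energy at ωB97M-V/def2-TZVP on geometries from B3LYP-D3(BJ)/def2-SVP in the gas phase wherever nothing else is named, with each barrier counted from the minimum at the reactant end of the path. What separates the two ends of the path? The computed answer is a 0.8 kcal/mol reaction energy in electronic energy between the minima at the two ends of the path at ωB97M-V/def2-TZVP//B3LYP-D3(BJ)/def2-SVP in the gas phase. And how high is the climb between them? It comes out as a barrier of 82.8 kcal/mol in electronic energy above the minimum at the reactant end of the path at ωB97M-V/def2-TZVP//B3LYP-D3(BJ)/def2-SVP in the gas phase. Set against this height, the blind forecast of 52.0 kcal/mol for the barrier in electronic energy above the minimum at the reactant end of the path at ωB97M-V/def2-TZVP//B3LYP-D3(BJ)/def2-SVP in the gas phase lies 30.8 kcal/mol under the calculated value.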